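Which bonds have to be made and broken in `Cl/[CH:5]=[CH:6]/[CH:4]=[CH2:3].c1cc(C[CH:2]=[O:1])co1>>Cl[C@H:5]1[CH:6]=[CH:4][CH2:3][C@@H:2](Cc2ccoc2)[O:1]1`? C3-C2 and C5-O1 form, and a six-membered ring of O1, C2, C3, C4, C6 and C5 closes. C3-C4, C6-C5 and C2-O1 each drop to a single bond, C4-C6 rises to a double bond, and the chlorine stays on C5. As drawn, from left to right, this step is a hetero-Diels-Alder reaction of a diene with a heterodienophile. At the transition state the reacting atoms form a ring of six atoms, and its shape is endo.

A careful reader stops here and asks what one height for this saddle point can mean. Which kind of energy stands behind the number? Where is its zero? What changes when vibrations and temperature enter, and what does the choice of standard state do?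

One convention has to be named before any number: the setting, unless another is named: electronic energy, ωB97M-V/def2-TZVP//B3LYP-D3(BJ)/def2-SVP, the gas phase, with a barrier measured from the separated molecules. On those terms the calculation gives the step a 23.2 kcal/mol barrier at ωB97M-V/def2-TZVP//B3LYP-D3(BJ)/def2-SVP in the gas phase, in electronic energy, above the separated molecules.

Is that bare electronic number the whole answer? What do the vibrations add? Zero-point energy is the vibrational energy that a molecule retains even in its lowest vibrational state. With that term in place, the calculation arrives at a 25.6 kcal/mol barrier at ωB97M-V/def2-TZVP//B3LYP-D3(BJ)/def2-SVP in the gas phase, in electronic energy with zero-point energy, above the separated molecules. What is that correction worth on its own? Going from electronic energy to electronic energy with zero-point energy at B3LYP-D3(BJ)/def2-SVP in the gas phase raises the barrier, counted from the separated molecules, by 2.4 kcal/mol.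

Enthalpy is the next kind of energy to ask about. For this saddle point the calculation has a 24.5 kcal/mol barrier at ωB97M-V/def2-TZVP//B3LYP-D3(BJ)/def2-SVP in the gas phase, in enthalpy, above the separated molecules. And its distance from the bare electronic barrier? Going from electronic energy to enthalpy at B3LYP-D3(BJ)/def2-SVP in the gas phase raises the barrier, counted from the separated molecules, by 1.3 kcal/mol.

What stands in the free energy? The calculation reports a 39.6 kcal/mol barrier at ωB97M-V/def2-TZVP//B3LYP-D3(BJ)/def2-SVP in the gas phase, in free energy (harmonic, 1 atm), above the separated molecules. The correction behind that number needs stating as well: going from electronic energy to free energy (harmonic, 1 atm) at B3LYP-D3(BJ)/def2-SVP in the gas phase raises the barrier, counted from the separated molecules, by 16.4 kcal/mol.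

Does the treatment of the low modes touch the result? Turning to them, the calculation places a 40.1 kcal/mol barrier at ωB97M-V/def2-TZVP//B3LYP-D3(BJ)/def2-SVP in the gas phase, in free energy (low modes after Grimme, 1 atm), above the separated molecules on the step.

And the standard state? Two barriers answer, one for each treatment of the low modes. The harmonic route gives a 37.7 kcal/mol barrier at ωB97M-V/def2-TZVP//B3LYP-D3(BJ)/def2-SVP in the gas phase, in free energy (harmonic, 1 M), above the separated molecules. The route after Grimme gives a 38.2 kcal/mol barrier at ωB97M-V/def2-TZVP//B3LYP-D3(BJ)/def2-SVP in the gas phase, in free energy (low modes after Grimme, 1 M), above the separated molecules.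

Where does the step lead, once the ring is closed? The path ends with a -24.9 kcal/mol reaction energy at ωB97M-V/def2-TZVP//B3LYP-D3(BJ)/def2-SVP in the gas phase, in electronic energy, between the minima at the two ends of the path. The same path has a -24.5 kcal/mol reaction energy at B3LYP-D3(BJ)/def2-SVP in the gas phase, in electronic energy, between the minima at the two ends of the path.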